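`CC(C)[C:9]#[N+:1][O-:8].C/[CH:2]=[CH:6]/C=O>>CC(C)[C:9]1=[N:1][O:8][C@@H:6](C=O)[C@@H:2]1C`

`CC(C)[C:9]#[N+:1][O-:8].CS/[CH:6]=[CH:2]/C>>CS[C@@H:6]1[O:8][N:1]=[C:9](C(C)C)[C@H:2]1C`

As drawn, from left to right, either reaction is a 1,3-dipolar cycloaddition of a nitrile oxide to an alkene.

What stays the same in both: the nitrile oxide, with an isopropyl group on C9 and the chain running from C9 through N1 to O8. N1 carries a formal plus charge and O8 a formal minus charge. Its partner in each case is a trans alkene with a methyl group on C2. Two bonds form, C9-C2 and O8-C6, joining the two ends of the dipole to the two alkene carbons. No bond breaks as drawn. C2-C6 drops to a single bond. C9-N1 is drawn as a triple bond in the nitrile oxide and as a double bond in the product.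

The one change is the group on C6. The formyl member has a formyl group there, attached through its carbon; the methylthio member has a methylthio group, attached through its sulfur. C6 is one of the two alkene carbons that takes a new bond, so the varied group stands directly on an atom that gains a bond.

Each product is a five-membered ring running O8, N1, C9, C2, C6. The isopropyl group stands on C9, the methyl group on C2, and the varied group on C6, next to ring oxygen O8. C2 and C6 are stereocentres in both products.

A barrier means, for both members, the height above the separated molecules; two barriers that lie 1.0 kcal/mol or less apart count as too close to call; the energies at both levels rest on the geometries optimised at B3LYP-D3(BJ)/def2-SVP; every barrier below is an electronic energy in the gas phase.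

At B3LYP-D3(BJ)/def2-SVP the calculation gives 6.7 kcal/mol for the formyl member and 6.6 kcal/mol for the methylthio member; the gap, 0.1 kcal/mol, is too close to call.

The barriers at B3LYP-D3(BJ)/def2-TZVP are 11.0 kcal/mol for the formyl member and 9.6 kcal/mol for the methylthio member: the two lie 1.4 kcal/mol apart, and the methylthio member has the lower barrier.

Between B3LYP-D3(BJ)/def2-SVP and B3LYP-D3(BJ)/def2-TZVP the two barriers move by +4.3 kcal/mol (the formyl member) and +3.0 kcal/mol (the methylthio member): the gap (the methylthio member's barrier less the formyl member's) goes from -0.1 kcal/mol to -1.4 kcal/mol and so moves by 1.3 kcal/mol.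

Over 781 counted pairs, made of 884 reactions of this class, the sizes of the moves have these medians: 2.8 kcal/mol for a barrier, 0.3 kcal/mol for a gap; for eight of ten gaps the move is 0.7 kcal/mol or less; the order that is called at B3LYP-D3(BJ)/def2-SVP, in 445 pairs, stands at B3LYP-D3(BJ)/def2-TZVP in 378, is turned round in none and is too close to call in 67; the count holds this pair too.

When a further pair of the class is taken up, the gap at B3LYP-D3(BJ)/def2-SVP carries over to B3LYP-D3(BJ)/def2-TZVP as it is, within 0.7 kcal/mol in eight cases of ten; against a gap's 0.3 kcal/mol, a barrier's own median move is 2.8 kcal/mol: twice as much or more; none of these numbers says how accurate either level is.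

This pair's gap moves by 1.3 kcal/mol, beyond the 0.7 kcal/mol that eight of ten keep; the order of the two is too close to call at B3LYP-D3(BJ)/def2-SVP and called at B3LYP-D3(BJ)/def2-TZVP, with the methylthio member the lower.

How often such an estimate holds was counted on some computed cases of the class; for further cases it may hold less often.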